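`CC(C)O/[CH:9]=[CH:1]/[CH2:4][B:6](F)F`

Let us stand at the board and read the drawing before anything else. C9 carries the oxygen of the isopropoxy group and is doubly bonded to C1. C4 is a methylene carbon joined to C1 and to B6, and B6 carries two fluorines. Here is the step as drawn: `CC(C)O/[CH:9]=[CH:1]/[CH2:4][B:6](F)F>>CC(C)O[C@H:9]([CH:1]=[CH2:4])[B:6](F)F`. On the right of the arrow, C9 carries both the oxygen and the boron, and C4 has become the methylene end of a vinyl group. So B6-C9 forms and B6-C4 breaks. C1-C9 drops to a single bond, and C4-C1 rises to a double bond. The step drawn here, read from left to right, is a 1,3-borotropic shift of an allylboron compound.

The forecaster reasoned that the vacant orbital on boron would make this shift easy. The forecaster pictured boron accepting density from the pi bond while the bond to C4 loosened. The forecaster concluded that the path would run in one stage. The forecaster expected the new bond to shorten and the old bond to stretch together. The forecaster argued that the fluorines would temper the acidity of boron and add to the barrier. The forecaster reasoned that conjugation of the oxygen lone pair with the double bond would stabilise the reactant and add to the barrier as well. The forecaster expected a transition state near the middle of the path.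

Now to the calculation, and we fix our terms at the board. To keep our accounts straight, unless something else is named, barriers are counted from the minimum at the reactant end of the path and given in electronic energy, in the gas phase, at B3LYP-D3(BJ)/def2-SVP. By bond order is meant the Wiberg bond order in the IAO basis, by charge the IAO charge.

How far have B6-C9 and B6-C4 moved near the middle of the stretch? 49% of the way along the stretch of the path in which the bonds change, the electronic energy at B3LYP-D3(BJ)/def2-SVP in the gas phase lies 31.9 kcal/mol above the minimum at the reactant end of the path; B6-C9 measures 1.86 Å (bond order 0.45), B6-C4 measures 1.79 Å (0.62).

Where does the transition state lie? The transition state comes at 58% of the stretch of the path in which the bonds change. The blind forecast that the transition state would be central holds: at the transition state the two forming and breaking bonds stand, on average, at 56% of their change in bond order; under 40% counts as early and over 60% as late, so it is central; the per cent of the stretch measures something else, the place on the way.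

How high is the climb? We have a 33.6 kcal/mol barrier above the minimum at the reactant end of the path, in electronic energy at ωB97M-V/def2-TZVP//B3LYP-D3(BJ)/def2-SVP in the gas phase. Next to it stands a 33.9 kcal/mol barrier above the minimum at the reactant end of the path, in electronic energy at B3LYP-D3(BJ)/def2-SVP in the gas phase. The blind forecast of 17.0 kcal/mol for the barrier in electronic energy above the minimum at the reactant end of the path at B3LYP-D3(BJ)/def2-SVP in the gas phase came out 16.9 kcal/mol too low.

Turning to the timing of the two carbon-boron bonds, the blind forecast that the two bonds would change together along the path is left without a verdict here. As for the shape of the path, the forecast that the path would run in one stage holds: along the path the bonds change in one stage.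

We go back to B6-C9 and B6-C4 once more: 76% of the way along the stretch of the path in which the bonds change, the electronic energy at B3LYP-D3(BJ)/def2-SVP in the gas phase lies 27.8 kcal/mol above the minimum at the reactant end of the path; B6-C9 measures 1.63 Å (bond order 0.80), B6-C4 measures 2.17 Å (0.25).

At 76% of that stretch the path is not yet at its end: the energy there lies 19.6 kcal/mol above the minimum at the product end of the path. The calculation gives an 8.2 kcal/mol reaction energy between the minima at the two ends of the path, in electronic energy at B3LYP-D3(BJ)/def2-SVP in the gas phase.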